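I begin with what the forecaster had. It could see the structures, the bonds that change, the level and the medium. It could see no number from the calculation. The step as drawn: `CCc1c(Cl)c2c(N3C[C@H]4[C@H]([C@H]4N[C:4]([O:1][C:9](C)(C)[CH3:6])=[O:2])C3)nc(Oc3cnc4cccnc4c3)nc2[nH]1>>c1(cc2c(cccn2)nc1)Oc1nc(N2C[C@H]3[C@@H](N[C:4](=[O:1])[OH:2])[C@H]3C2)c2c(c([nH]c2n1)CC)Cl.[C:9](C)(C)=[CH2:6]`. This is a loss of isobutene from a tert-butyl carbamate.

I read the drawing. C4 bears O2 and O1. O1 is bonded to the tertiary carbon C9. C9 bears the methyl carbon C6, and C6 bears H6. In the product the former H6 sits on O2. So O2-H6 forms, and O1-C9 and C6-H6 break.

Now the forecaster's reasoning. The forecaster reasoned that the tertiary carbon C9 could carry substantial positive charge. It expected O1-C9 to stretch well ahead of the proton transfer. It pictured something close to a tert-butyl cation paired with a carbamate anion. The forecaster concluded that O1-C9 would be strongly stretched at the transition state. It expected the transfer of H6 to O2 to be fairly central there.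

Then the energy. The forecaster reasoned that the gas phase would offer nothing to stabilise the charge separation. It expected the barrier to stay high. It expected the loss of zero-point energy in the carbon-hydrogen stretch to lower the barrier somewhat. It judged the entropy term to be near neutral.

I turn to the calculation. The source of energies and structures is OrbMol v2, a neural network potential. The potential aims to copy ωB97M-V in def2-TZVPD. A small network taught on like steps at the potential's target DFT level corrected the electronic energies. The zero is the minimum at the start of the path, in gas-phase free energy (1 atm, 298 K, low modes treated after Grimme).

How high is the step? The calculation shows a 42.0 kcal/mol barrier. The blind guess of 33.0 kcal/mol for the barrier was 9.0 kcal/mol too low. The barrier comes from a single starting conformer.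

For the step as a whole I note a reaction energy that comes to 12.0 kcal/mol between the minima at either end, the products staying together as one complex.

Now the bonds. GFN2-xTB gave the Wiberg bond orders.

I take the oxygen on C9 now. O1-C9 breaks. I write down O1-C9 measuring 1.46 Å at the path's reactant end and O1-C9 measuring 2.19 Å at the saddle point. The forecast of 2.30 Å for O1-C9 came out 0.11 Å too long.

Now the methyl carbon. C6-H6 breaks as well. Here I find C6-H6 at 1.09 Å in the path's first minimum and C6-H6 measuring 1.25 Å at the saddle.

What about the bonds that change without breaking? C4-O2 drops to a single bond. C4-O1 becomes a double bond. C9-C6 rises to a double bond. I note C4-O2 with a bond order of 1.36, C4-O1 with a bond order of 1.41 and C9-C6 with a bond order of 1.36.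

The two breaking bonds get the same treatment. I note O1-C9 with a bond order of 0.21 and C6-H6 with a bond order of 0.55.

The new bond remains. It is O2-H6. The calculation yields O2-H6 with a bond order of 0.27. For its length I write down O2-H6 measuring 0.98 Å at the end of the path and O2-H6 measuring 1.42 Å in the transition state. The forecast of 1.30 Å for O2-H6 was 0.12 Å too short. The thermal terms come from the potential without the correction.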